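`CC(=O)[N-:8]/[N+:1](C)=[N:9]/C.CO/[CH:4]=[CH:2]/C>>CO[C@H:4]1[N:9](C)[N:1](C)[N:8](C(C)=O)[C@@H:2]1C`

`C/[N:9]=[N+:1](\C)[N-:8]C(=O)C(F)(F)F.CO/[CH:4]=[CH:2]/C>>CO[C@H:4]1[N:9](C)[N:1](C)[N:8](C(=O)C(F)(F)F)[C@@H:2]1C`

Each of the two reactions drawn here, read from left to right, is a 1,3-dipolar cycloaddition of an azimine to an alkene.

The single change between the two structures is the group on N8: an acetyl group in the acetyl member, a trifluoroacetyl group in the trifluoroacetyl member. The three hydrogens of the acetyl methyl group are three fluorines in the trifluoroacetyl group, and each of the two groups is bonded to N8 through its carbonyl carbon. N8 is one of the two end atoms of the azimine and gains a bond in the reaction: the changed group stands directly on a reacting atom. The rest of the azimine is alike in the two members. N8 carries a formal negative charge and is bonded to N1; N1 carries a methyl group and a formal positive charge; N1 is double-bonded to N9, which carries the second methyl group. The alkene partner is the same molecule in both reactions, an enol ether: C4 carries a methoxy group, C2 carries a methyl group, and the two share a double bond. Two bonds form, N9-C4 and N8-C2. No bond is drawn as breaking; N9-N1 drops to a single bond, and C4-C2 drops to a single bond. Each product is a neutral saturated five-membered ring of three adjacent nitrogens and two carbons. In it the methoxy group stands on C4, next to N9, and the methyl group on C2, next to N8, which keeps its acyl group.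

Electronic energy and the level B3LYP-D3(BJ)/def2-SVP apply to every barrier here; a gap is called only where it is larger than 1.0 kcal/mol; both media use one set of geometries, optimised in the gas phase; the two barriers have the same kind of zero: the separated molecules. In the gas phase, the acetyl member has a barrier of 9.1 kcal/mol and the trifluoroacetyl member one of 6.4 kcal/mol; between the two lies a gap of 2.7 kcal/mol, the trifluoroacetyl member being the lower. The barriers in a conductor-like polarizable continuum model of toluene are 11.4 kcal/mol for the acetyl member and 9.9 kcal/mol for the trifluoroacetyl member; the gap is 1.5 kcal/mol, and the lower barrier is the trifluoroacetyl member's. Set against the gas phase, the conductor-like model of toluene moves the acetyl member's barrier by +2.3 kcal/mol and the trifluoroacetyl member's by +3.5 kcal/mol; with its sign, as the trifluoroacetyl member's barrier less the acetyl member's, the gap reads -2.7 kcal/mol and then -1.5 kcal/mol: a move of 1.2 kcal/mol. Taking the counted pairs of the class together, 133 pairs of 124 reactions, the sizes of the moves have these medians: 2.7 kcal/mol for a barrier, 0.5 kcal/mol for a gap; for eight of ten gaps the move is 1.0 kcal/mol or less; the order that is called in the gas phase, in 78 pairs, stands in the conductor-like model of toluene in 62, is turned round in none and is too close to call in 16; this pair is among those counted. Turning to a further pair of the class, the estimate of the gap in the conductor-like model of toluene is the gap in the gas phase, to within 1.0 kcal/mol in eight cases of ten; a barrier by itself moves by 2.7 kcal/mol in the median, at least twice as far as a gap (0.5 kcal/mol); how true the continuum model is lies outside these numbers. This pair's own move of the gap, 1.2 kcal/mol, lies beyond the 1.0 kcal/mol that covers eight cases of ten; the pair's order holds: the trifluoroacetyl member has the lower barrier in the gas phase and in the conductor-like model of toluene.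

How often such an estimate holds was counted on some computed cases of the class; for further cases it may hold less often.

The members are compared by their exo transition states, and the endo ones are left out. Endo and exo go by the alkene's methyl group here, and not by its ether group. With the geometries unchanged, a better level, ωB97M-V/def2-TZVP, gives gas-phase barriers of 16.6 kcal/mol for the acetyl member and 15.5 kcal/mol for the trifluoroacetyl member. In toluene, by the same solvent shifts as above, they become 18.9 kcal/mol for the acetyl member and 19.0 kcal/mol for the trifluoroacetyl member, so there the two barriers are too close to rank.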